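Question: follow the ring closure `[H]/[N:8]=[O+]/[C-:1](C)[C:9]#[N:7]>>C[C:1]1=[C:9]=[N:7][NH:8]O1` along its computed path and say where the transition state lies, how the bonds change and how high the barrier is.

At the reactant end stands `[H]/[N:8]=[O+]/[C-:1](C)[C:9]#[N:7]`, an open chain. C1 carries a formal negative charge, a methyl group, the cyano group made of C9 and N7, and the positively charged oxygen. That oxygen is drawn with a double bond to N8, and N8 bears one hydrogen. N8 and N7 are the two ends of the chain and are joined by nothing. In the product `C[C:1]1=[C:9]=[N:7][NH:8]O1` they are bonded, so a ring of five atoms is closed: C1, C9, N7, N8 and the oxygen. As drawn, N8-N7 forms, C1-C9 rises to a double bond, the triple bond C9-N7 drops to a double bond, and the double bond between N8 and the oxygen drops to a single bond. The formal charges of the chain are gone in the ring as drawn. The reacting atoms form a ring of five atoms at the transition state.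

Three things are open. How does the energy run while the two nitrogen atoms come to bonding distance? Where on the path is the top? Do the bond changes come in one stage or in several?

Two conventions are needed for the walk. For the energies, energies are given in electronic energy at B3LYP-D3(BJ)/def2-SVP in the gas phase, unless something else is named, and a barrier is counted from the minimum at the reactant end of the path. For the bonds, bond orders are Wiberg bond orders in the IAO basis and charges are IAO charges.

The quantity to watch all along is the distance between the two chain ends, with the bond order that goes with it. The calculation finds that 23% into the stretch of the path in which the bonds change, the electronic energy at B3LYP-D3(BJ)/def2-SVP in the gas phase stands at 21.7 kcal/mol above the minimum at the reactant end of the path; N8-N7 is 2.15 Å long (bond order 0.29).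

Next comes the question of the top of the path. In the calculation, the transition state lies at 58% of the stretch of the path in which the bonds change. By the measure of bond change, judged by how far the bond changes have come, the transition state is central. For the new bond itself, N8-N7 is half changed at 64% of the stretch of the path in which the bonds change. As for the shape of the change, along the path the bonds change in one stage.

How high is the top? The climb comes out as a 30.1 kcal/mol barrier in electronic energy above the minimum at the reactant end of the path at B3LYP-D3(BJ)/def2-SVP in the gas phase. On the same geometries, a second level yields a 27.9 kcal/mol barrier in electronic energy above the minimum at the reactant end of the path at ωB97M-V/def2-TZVP//B3LYP-D3(BJ)/def2-SVP in the gas phase.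

What remains is the product side, where the ring is to be looked at once more through the same two nitrogen atoms. Close to the end of the stretch, 97% into the stretch of the path in which the bonds change, the electronic energy at B3LYP-D3(BJ)/def2-SVP in the gas phase stands at 15.5 kcal/mol above the minimum at the reactant end of the path; N8-N7 is 1.34 Å long (bond order 1.28).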